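`N#C[c:2]1[cH:1][cH:8]o[cH:3]1.C[C:5](c1ncco1)=[S:4]`

The ring in which the bonds change has six atoms, C3, C2, C1, C8, S4 and C5, and the reaction as drawn carries their labels: `N#C[c:2]1[cH:1][cH:8]o[cH:3]1.C[C:5](c1ncco1)=[S:4]>>C[C@@:5]1(c2ncco2)[C@@H:3]2O[C@@H:8]([CH:1]=[C:2]2C#N)[S:4]1`.

As drawn, from left to right, this step is a hetero-Diels-Alder reaction of a diene with a thiocarbonyl compound.

What stands on the left? Two molecules. One is `N#C[c:2]1[cH:1][cH:8]o[cH:3]1`, a furan with a cyano group, and C3 and C8 are its two ring carbons beside the ring oxygen. The other is `C[C:5](=[S:4])c1ncco1`, a thiocarbonyl compound with C5 double-bonded to S4.

What stands on the right? One molecule, `C[C@:5]1(c2ncco2)[S:4][C@@H:8]2[CH:1]=[C:2](C#N)[C@H:3]1O2`, a bicycle in which the furan oxygen spans C3 and C8 as a one-atom bridge across the six-membered ring.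

Which bonds are new? Two bonds form. C3-C5 is a new bond between a furan carbon and the thiocarbonyl carbon, and C8-S4 is a new bond between the other furan carbon beside the oxygen and the sulfur.

Which bonds are gone? The double bonds drawn at these atoms on the left are gone as double bonds: C5-S4 drops to a single bond, C3-C2 drops to a single bond, and C1-C8 drops to a single bond. C2-C1 rises to a double bond, the one double bond of the bicycle.

What sits at the reacting atoms? The cyano group stands on C2. C5 carries a methyl group and an oxazole ring, joined through the ring carbon between oxygen and nitrogen. C3, C8 and C1 each carry one hydrogen. On the right, C3, C8 and C5 are drawn as stereocentres.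

The class is one in which two molecules become one; each reaction energy is the difference between the separate, relaxed molecules of the two sides: what the product side has, less what the reactant side has; the level is B3LYP-D3(BJ)/def2-SVP in the gas phase, for geometries and harmonic frequencies too. This step's reaction energy: -5.9 kcal/mol in electronic energy, -3.2 kcal/mol with zero-point energy; the correction is +2.7 kcal/mol. Zero-point energy is what vibrations hold even at absolute zero, and the correction is its change from the reactant side to the product side; one molecule made from two has more vibrations than the two had together. Taking every class together, over 30,156 computed steps in which two molecules become one, none larger than 28 non-hydrogen atoms, the corrections have their median at +4.5 kcal/mol; +3.4 kcal/mol to +5.6 kcal/mol holds four in five; for a similar step of a class not counted here the rule by the count of molecules says: add 4.5 kcal/mol to its electronic reaction energy; margin 1.1 kcal/mol. That margin comes from the classes counted, most of them cycloadditions, and holds less often outside them. +3.9 kcal/mol is the median correction of 160 counted steps of this one class; four in five of them lie from +3.1 kcal/mol to +4.7 kcal/mol; this step lies under that range. For a further step of the class: add 3.9 kcal/mol to its electronic reaction energy to obtain the one with zero-point energy; margin 0.8 kcal/mol, and at least four in five of the counted corrections lie that near the median; what the margin covers is the correction's spread, not the error of a reaction energy. For this step the count of molecules alone leads to -1.4 kcal/mol, the calculation to -3.2 kcal/mol: a gap of 1.8 kcal/mol, outside the count's margin of 1.1 kcal/mol. The class's rule yields -5.9 kcal/mol plus 3.9 kcal/mol, that is -2.0 kcal/mol, and leaves 1.2 kcal/mol to the computed -3.2 kcal/mol: outside the class's margin of 0.8 kcal/mol; here the class's rule comes nearer.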